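Student: How do I follow `[O-:6][NH+:2]=[CH2:1].C=[CH2:8]>>C=[CH:8][O:6][NH:2][CH3:1]` from the two separate molecules to the single product, bond by bond?

Tutor: Begin with the bonds that have to be made and broken. C1-H8 forms and C8-O6 forms, while C8-H8 breaks. Now read the structures. One partner is `[O-:6][NH+:2]=[CH2:1]`: a methylene carbon C1 drawn with a double bond to N2, which carries the formal positive charge, and O6 on N2 with the formal negative charge. The other partner is `C=[CH2:8]`, in which C8 is one carbon of the double bond and H8 is a hydrogen on it. In the product `C=[CH:8][O:6][NH:2][CH3:1]` O6 is bonded to C8, H8 has moved to C1, and C1 has become a methyl carbon. The carbon-carbon double bond of the second partner is still drawn in the product, so what happens at C8 is an exchange of H8 for O6. C1-N2 drops to a single bond in the drawing, and the formal charges on N2 and O6 are gone.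

Trace the reacting atoms round: C1, N2, O6, C8, H8 and back to C1. At the transition state they form a ring of five atoms.

That leaves several questions open. How many stages does the path have? Where on it does the transition state lie? At the transition state, how do the three bonds stand relative to each other? How high is the barrier?

Two conventions come in here. On the electronic bookkeeping, charges are IAO charges and bond orders are Wiberg bond orders in the IAO basis. On the energies, what follows is electronic energy at B3LYP-D3(BJ)/def2-SVP in the gas phase wherever nothing else is named, with each barrier counted from the complex of the two partners.

As for the number of stages, the path runs in one stage.

Now walk along it from the reactant end. Look at the two contacts across the gap, from O6 to C8 and from H8 to C1, and at the bond that still holds H8 on C8: at 25% of the stretch of the path in which the bonds change the electronic energy at B3LYP-D3(BJ)/def2-SVP in the gas phase is 33.5 kcal/mol above the complex of the two partners, with C1-H8 at 1.86 Å (bond order 0.09), C8-O6 at 2.01 Å (0.22), C8-H8 at 1.11 Å (0.87).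

Next, where is the top? In the calculation the transition state comes at 56% of the stretch of the path in which the bonds change, and judged by how far the bond changes have come, the transition state is central.

How do the bonds compare there? Take the two bonds at C8, the one to O6 and the one to H8: C8-O6 is further along than C8-H8 at the transition state. Then take the two bonds of the moving hydrogen: at the transition state, C8-H8 and C1-H8 are about equally far along.

How high is that top? The path's own saddle point stands for a 47.2 kcal/mol barrier in electronic energy above the complex of the two partners at B3LYP-D3(BJ)/def2-SVP in the gas phase. A single-point energy on the same geometry gives a 52.0 kcal/mol barrier in electronic energy above the complex of the two partners at ωB97M-V/def2-TZVP//B3LYP-D3(BJ)/def2-SVP in the gas phase.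

Finally go to the product end and look at the same three distances again, asking where H8 now sits and what holds C8: at 96% of the stretch of the path in which the bonds change the electronic energy at B3LYP-D3(BJ)/def2-SVP in the gas phase is 5.6 kcal/mol above the complex of the two partners, with C1-H8 at 1.10 Å (bond order 0.91), C8-O6 at 1.54 Å (0.95), C8-H8 at 2.01 Å (0.04).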